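Read the drawing: `C[C:6](C#N)=[N+:9]=[N-:8].C1COC([C:3]#[N:4])O1>>C[C@@:6]1(C#N)[N:9]=[N:8][N:4]=[C:3]1C1OCCO1`. C6 carries a methyl group and a cyano group, and it is double-bonded to N9, which bears the plus charge; N8, at the end of the chain, bears the minus charge. The cyano group that takes part is a different one, C3 and N4, on the partner. Its C3 sits on the ring carbon between the two oxygen atoms of a five-membered ring, and N4 has no other substituent.

The step drawn here, read from left to right, is a 1,3-dipolar cycloaddition of a diazo compound to a cyano group.

Two bonds form, C6-C3 and N8-N4. C6-N9 drops to a single bond, and C3-N4 is drawn triple on the left and double on the right. At the saddle point the reacting atoms form a ring of five atoms. That saddle point and the minima on both sides were optimised at B3LYP-D3(BJ)/def2-SVP. The other levels, B3LYP/6-31G(d), ωB97X-D/def2-SVP and ωB97M-V/def2-TZVP, are single points on those structures.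

For a chemist planning a reaction, two questions are open. How high is the barrier to this saddle point, and how much does that figure depend on the level used for the energy? The setting, unless another is named: electronic energy, B3LYP-D3(BJ)/def2-SVP, the gas phase, with a barrier measured from the separated molecules.

Take the shifts before the barriers. With B3LYP-D3(BJ)/def2-SVP as the reference, B3LYP/6-31G(d)//B3LYP-D3(BJ)/def2-SVP gives a barrier, counted from the separated molecules, that is 7.0 kcal/mol higher, in electronic energy in the gas phase. For the second single point, with B3LYP-D3(BJ)/def2-SVP as the reference, ωB97X-D/def2-SVP//B3LYP-D3(BJ)/def2-SVP gives a barrier, counted from the separated molecules, that is 2.9 kcal/mol higher, in electronic energy in the gas phase. For the third, with B3LYP-D3(BJ)/def2-SVP as the reference, ωB97M-V/def2-TZVP//B3LYP-D3(BJ)/def2-SVP gives a barrier, counted from the separated molecules, that is 4.1 kcal/mol higher, in electronic energy in the gas phase.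

Now the barriers themselves, starting from the geometry's own level. The step has a 13.9 kcal/mol barrier in electronic energy above the separated molecules at B3LYP-D3(BJ)/def2-SVP in the gas phase. The first single point gives a 20.9 kcal/mol barrier in electronic energy above the separated molecules at B3LYP/6-31G(d)//B3LYP-D3(BJ)/def2-SVP in the gas phase. The second gives a 16.8 kcal/mol barrier in electronic energy above the separated molecules at ωB97X-D/def2-SVP//B3LYP-D3(BJ)/def2-SVP in the gas phase. The third gives an 18.0 kcal/mol barrier in electronic energy above the separated molecules at ωB97M-V/def2-TZVP//B3LYP-D3(BJ)/def2-SVP in the gas phase.

That leaves the other end of the step, the ring product set against the two starting molecules. In the same order of levels, the calculation starts with a reaction energy of -9.4 kcal/mol in electronic energy between the separate, relaxed molecules of the two sides at B3LYP-D3(BJ)/def2-SVP in the gas phase. The first single point has a reaction energy of -4.3 kcal/mol in electronic energy between the separate, relaxed molecules of the two sides at B3LYP/6-31G(d)//B3LYP-D3(BJ)/def2-SVP in the gas phase. The second has a reaction energy of -14.3 kcal/mol in electronic energy between the separate, relaxed molecules of the two sides at ωB97X-D/def2-SVP//B3LYP-D3(BJ)/def2-SVP in the gas phase. The third has a reaction energy of -13.3 kcal/mol in electronic energy between the separate, relaxed molecules of the two sides at ωB97M-V/def2-TZVP//B3LYP-D3(BJ)/def2-SVP in the gas phase.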